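`CC/[CH:6]=[N+:1](/C)[CH2-:8].COC[CH:7]=[CH2:4]`

If the methyl group on C7 of this alkene is swapped for a methoxymethyl group, what happens to the barrier of the cycloaddition?

Good question, and we can take it slowly, beginning with the drawing. The reaction of the methoxymethyl member is `CC/[CH:6]=[N+:1](/C)[CH2-:8].COC[CH:7]=[CH2:4]>>CC[C@@H:6]1[N:1](C)[CH2:8][CH2:4][C@@H:7]1COC`. The dipole `CC/[CH:6]=[N+:1](/C)[CH2-:8]` carries an ethyl group on C6, a methyl group on N1, and a bare methylene end at C8. The alkene `COC[CH:7]=[CH2:4]` has a terminal methylene at C4 and the methoxymethyl group on C7, with a methylene standing between C7 and the ether oxygen. In the methyl member the alkene is `C[CH:7]=[CH2:4]`, and the dipole stays as drawn. Two bonds form: C6-C7 forms and C8-C4 forms. C6-N1 drops to a single bond, and C7-C4 drops to a single bond. A ring of five atoms closes, made of N1, C6, C7, C4 and C8. The group that varies therefore sits directly on an atom that gains a bond.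

What should one expect from the drawings alone? The forecaster reasoned that the dipole would react chiefly through its highest occupied orbital. The forecaster reasoned that the barrier would then depend on how low the alkene's empty orbital lay. The forecaster argued that the methyl group would slightly raise that empty orbital. The forecaster reasoned that the oxygen of the methoxymethyl group would withdraw electron density and lower it a little. Weak electrostatic contacts between that oxygen and polarized hydrogens of the dipole should help as well. The forecaster assumed that both effects would pull the same way. The methylene should insulate the oxygen from C7 and keep both effects small. The forecaster concluded that the methoxymethyl member would have the slightly lower barrier; it also guessed a size for the gap.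

Unless something else is named, barriers are counted from the separated molecules and given in electronic energy, in the gas phase, at ωB97M-V/def2-TZVP//B3LYP-D3(BJ)/def2-SVP. The blind forecast that the methoxymethyl member would have the lower barrier holds: the barrier in electronic energy above the separated molecules at ωB97M-V/def2-TZVP//B3LYP-D3(BJ)/def2-SVP in the gas phase for the methoxymethyl member, 1.1 kcal/mol, is lower than that for the methyl member, 3.2 kcal/mol. On the size of the gap, the blind forecast of 1.2 kcal/mol for the gap by which the methoxymethyl member would lie below the other, both barriers taken in electronic energy above the separated molecules at ωB97M-V/def2-TZVP//B3LYP-D3(BJ)/def2-SVP in the gas phase, came out 0.9 kcal/mol too small, which counts as a hit. Going from the methyl group to the methoxymethyl group on C7, the barrier in electronic energy above the separated molecules at ωB97M-V/def2-TZVP//B3LYP-D3(BJ)/def2-SVP in the gas phase of the methoxymethyl member lies 2.1 kcal/mol below that of the methyl member.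

Now we turn to the transition states, with one convention for reading them: bond orders are Wiberg bond orders in the IAO basis, at B3LYP-D3(BJ)/def2-SVP. The varied group stands on C7. The bond to ask about is C6-C7, the one that reaches C7 itself, and its partner at the other end of the alkene is C8-C4. At the transition state of the methoxymethyl member, C8-C4 and C6-C7 are about equally far along. Now take the methyl member and put the same question to it. C8-C4 and C6-C7 are about equally far along at the transition state of the methyl member. Setting the two members side by side, the two members are about the same in the mean share of their change in bond order that the two forming bonds have made, the share of its change in bond order that C6-C7 has made, the share of its change in bond order that C8-C4 has made and the synchronicity, all at the transition state. As for the place of the saddle point on the path, the transition state is early in both members.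

The step ends at the ring, `CC[C@H]1[C@@H](COC)CCN1C` for the methoxymethyl member and `CC[C@@H]1[C@H](C)CCN1C` for the methyl member. For that end of the path, the reaction energy in electronic energy between the separate, relaxed molecules of the two sides at ωB97M-V/def2-TZVP//B3LYP-D3(BJ)/def2-SVP in the gas phase for the methyl member, -70.4 kcal/mol, is higher than that for the methoxymethyl member, -71.5 kcal/mol. Last, here are the barriers once more: the barrier in electronic energy above the separated molecules at B3LYP-D3(BJ)/def2-SVP in the gas phase for the methoxymethyl member, -2.5 kcal/mol, is lower than that for the methyl member, -0.4 kcal/mol.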